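Exam question: for `C[C:2]#[N+:3][CH2-:8].COC[C:5]#[CH:6]>>COC[C:5]1=[CH:6][C:2](C)=[N:3][CH2:8]1`, how high is the barrier, how long are the two forming bonds at the transition state, and how far along the path does that transition state stand?

The forecaster had the structures in view, the bonds that change, the level, the medium and this question. No number of the calculation was in its view, neither an energy nor a length nor a charge.

The step drawn here, read from left to right, is a 1,3-dipolar cycloaddition of a nitrile ylide to an alkyne.

Partner A is `[CH2-:8][N+:3]#[C:2]C`, which bears C2, N3 and C8, and partner B is `[CH:6]#[C:5]COC`, which bears C5 and C6.

Read off the drawing, C2 carries a methyl group and is triple-bonded to N3, and N3 is joined to the methylene carbon C8. N3 bears the formal positive charge and C8 the formal negative one. In partner B, C5 carries the methoxymethyl group and C6 is the terminal carbon with its hydrogen, and a triple bond joins the two. Two bonds form, C2-C6 and C8-C5. Each joins one end of partner A to one end of partner B: C2 meets C6, and C8 meets C5. The product is a five-membered ring. That ring holds one nitrogen, a carbon-carbon double bond and a carbon-nitrogen double bond, and both formal charges are gone. C6-C5, triple in partner B, is drawn double in the product.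

The forecaster reasoned that partner A was a very reactive dipole. The forecaster argued that the step would be strongly exothermic. It expected an early transition state with long forming bonds for these two reasons. The forecaster reasoned that the high-lying occupied orbital of the ylide carbon C8 would give the main interaction with the alkyne. It expected C8-C5 to be the shorter forming bond and C2-C6 the longer one. The forecaster thought that bending the linear dipole would be the main cost of the barrier. The forecaster concluded with a figure for the barrier and a length for each forming bond.

Take the forming bonds at the saddle point. The optimised structure has C2-C6 measuring 2.43 Å at the transition state. The forecast of 2.50 Å for C2-C6 proved 0.07 Å too long, which counts as a hit. On the other side of the ring, the same structure has C8-C5 measuring 2.58 Å. The forecast of 2.22 Å for C8-C5 proved 0.36 Å too short. C2-C6 at the transition state, 2.43 Å, is shorter than C8-C5, 2.58 Å. The ring closes with C2-C6 measuring 1.48 Å at the product end of the path and C8-C5 measuring 1.51 Å.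

Bond orders are the second measure of how far the step has come. By bond order is meant the Wiberg bond order in the IAO basis, by charge the IAO charge, at B3LYP-D3(BJ)/def2-SVP. The saddle point has a C2-C6 bond order of 0.21 at the transition state and a C8-C5 bond order of 0.18. The triple bond of partner B stands at a C6-C5 bond order of 2.65. C2-C6 has covered 18% of the way to its product bond order, and C8-C5 has covered 17% of the way to its product bond order. At the transition state, C2-C6 and C8-C5 are about equally far along. The two forming bonds have made 18% of their change in bond order on average at the transition state, with a synchronicity of 0.97 at the transition state. The blind forecast that the transition state would be early holds: the saddle point is early. Along the path the bonds change in one stage.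

Next comes the flow of charge between the two molecules. Partner A has given up 0.12 e of charge at the transition state, and partner B has taken up 0.12 e of charge at the transition state. Atom by atom, C2 carries a charge of -0.05 e on C2 at the reactant end of the path and a charge of 0.06 e on C2 at the transition state. The methylene carbon C8 carries a charge of -0.29 e on C8 at the reactant end of the path and a charge of -0.27 e on C8 at the transition state.

The frontier orbitals belong to the separate molecules. Partner A has the HOMO of partner A at -5.3 eV at B3LYP-D3(BJ)/def2-SVP and the LUMO of partner A at -0.1 eV at B3LYP-D3(BJ)/def2-SVP. Partner B has the HOMO of partner B at -7.4 eV at B3LYP-D3(BJ)/def2-SVP and the LUMO of partner B at 0.6 eV at B3LYP-D3(BJ)/def2-SVP. Between the two, the gap from the HOMO of partner A to the LUMO of partner B at B3LYP-D3(BJ)/def2-SVP, 5.9 eV, is smaller than the gap from the HOMO of partner B to the LUMO of partner A at B3LYP-D3(BJ)/def2-SVP, 7.2 eV.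

Now the energies. Unless the sentence names something else, read every energy as electronic energy at ωB97M-V/def2-TZVP on geometries from B3LYP-D3(BJ)/def2-SVP in the gas phase and every barrier as measured from the separated molecules. Across the whole step, the calculation gives a reaction energy that comes to -98.3 kcal/mol between the separate, relaxed molecules of the two sides, in electronic energy at ωB97M-V/def2-TZVP//B3LYP-D3(BJ)/def2-SVP in the gas phase. For the barrier itself, the distortion of the partners and their interaction make the opening account: the 8.7 kcal/mol of electronic energy to distort partner A, the 5.5 kcal/mol of electronic energy to distort partner B and the electronic interaction energy of -10.3 kcal/mol between them add up to the barrier of 3.9 kcal/mol in electronic energy above the separated molecules at B3LYP-D3(BJ)/def2-SVP in the gas phase. A continuum around the molecules is the next question. The barrier, counted from the separated molecules, rises by 1.1 kcal/mol on the way from the gas phase into a conductor-like polarizable continuum model of acetonitrile, at B3LYP-D3(BJ)/def2-SVP, in electronic energy. The last question is the height of the barrier across the levels. With the saddle point and the minima on both sides kept as optimised at B3LYP-D3(BJ)/def2-SVP, the barrier in electronic energy above the separated molecules in the gas phase comes to 3.9 kcal/mol at B3LYP-D3(BJ)/def2-SVP, 7.7 kcal/mol at B3LYP/6-31G(d), 6.0 kcal/mol at M06-2X/6-311+G(d,p), 2.9 kcal/mol at PBE0-D3(BJ)/def2-SVP and 6.6 kcal/mol at ωB97M-V/def2-TZVP. The blind forecast of 9.0 kcal/mol for the barrier in electronic energy above the separated molecules at ωB97M-V/def2-TZVP//B3LYP-D3(BJ)/def2-SVP in the gas phase proved 2.4 kcal/mol too high.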